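`F[C@@H:11]1[CH2:6][C@H:2]2[CH:9]=[CH:8][C@@H:1]1[CH:4]=[CH:7]2`

How high is the barrier of this step, and is there one number for it?

Start with the drawing. Fluorine sits on C11, and C11 is bonded to the bridgehead C1. Its neighbour C6 is a methylene carbon bonded to the second bridgehead, C2. Two alkene bridges, C9-C8 and C4-C7, span the same two bridgeheads. Written out, the step is `F[C@@H:11]1[CH2:6][C@H:2]2[CH:9]=[CH:8][C@@H:1]1[CH:4]=[CH:7]2>>F[CH:11]=[CH2:6].[cH:2]1[cH:9][cH:8][cH:1][cH:4][cH:7]1`.

The step drawn here, read from left to right, is a retro-Diels-Alder loss of an alkene from a bicyclooctadiene to an arene.

The bonds C2-C6 and C1-C11 break, and C11-C6 rises to a double bond. The six carbons left behind make up the benzene ring.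

The forecaster reasoned that the new benzene ring would outweigh the two sigma bonds lost, so the step should run downhill. The forecaster expected the fluorine to have only a small effect on this balance. The forecaster reasoned that both sigma bonds would have to stretch a good deal before the ring helped. The forecaster expected the growing ring to keep the barrier under that of a simple cyclohexene-type cleavage.

Now let us pin down what a quoted number means: barriers are counted from the reactant at its lowest located minimum; unless something else is named they are given in electronic energy, in the gas phase, at ωB97M-V/def2-TZVP//B3LYP-D3(BJ)/def2-SVP. For this saddle point the calculation gives a 39.0 kcal/mol barrier in electronic energy above the reactant at its lowest located minimum at ωB97M-V/def2-TZVP//B3LYP-D3(BJ)/def2-SVP in the gas phase. The blind forecast of 37.0 kcal/mol for the barrier in electronic energy above the reactant at its lowest located minimum at ωB97M-V/def2-TZVP//B3LYP-D3(BJ)/def2-SVP in the gas phase lies 2.0 kcal/mol under the calculated value and counts as a hit.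

Keep the same saddle point and change the kind of energy. Zero-point energy comes next, with a 36.3 kcal/mol barrier in electronic energy with zero-point energy above the reactant at its lowest located minimum at ωB97M-V/def2-TZVP//B3LYP-D3(BJ)/def2-SVP in the gas phase. Enthalpy brings a 36.7 kcal/mol barrier in enthalpy above the reactant at its lowest located minimum at ωB97M-V/def2-TZVP//B3LYP-D3(BJ)/def2-SVP in the gas phase. For free energy we have a 36.0 kcal/mol barrier in free energy (harmonic, 1 atm) above the reactant at its lowest located minimum at ωB97M-V/def2-TZVP//B3LYP-D3(BJ)/def2-SVP in the gas phase.

The treatment of low modes after Grimme places each vibration's entropy between that of a harmonic oscillator and that of a free rotor, closer to the rotor the softer the vibration, while zero-point energy and enthalpy stay harmonic. That treatment yields a 36.0 kcal/mol barrier in free energy (low modes after Grimme, 1 atm) above the reactant at its lowest located minimum at ωB97M-V/def2-TZVP//B3LYP-D3(BJ)/def2-SVP in the gas phase.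

Now hold the geometries fixed and change the level of theory. Keeping the structures of the saddle point and of the minima on both sides as B3LYP-D3(BJ)/def2-SVP gave them, the barrier in electronic energy above the reactant at its lowest located minimum in the gas phase is 31.6 kcal/mol at B3LYP-D3(BJ)/def2-SVP, 29.7 kcal/mol at B3LYP-D3(BJ)/def2-TZVP, 36.0 kcal/mol at PBE0-D3(BJ)/def2-TZVP, 38.6 kcal/mol at ωB97X-D/def2-TZVP and 39.0 kcal/mol at ωB97M-V/def2-TZVP. Measured from the geometry's own level, in electronic energy in the gas phase, the change from B3LYP-D3(BJ)/def2-SVP to ωB97X-D/def2-TZVP//B3LYP-D3(BJ)/def2-SVP raises the barrier, counted from the reactant at its lowest located minimum, by 7.0 kcal/mol.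

The continuum models come last. To begin, going from the gas phase to the SMD (solvation model based on density) continuum model of acetonitrile at B3LYP-D3(BJ)/def2-SVP, in electronic energy, moves the barrier, counted from the reactant at its lowest located minimum, by 0.6 kcal/mol, which counts as about the same. Next, going from the gas phase to the SMD (solvation model based on density) continuum model of toluene at B3LYP-D3(BJ)/def2-SVP, in electronic energy, moves the barrier, counted from the reactant at its lowest located minimum, by 0.6 kcal/mol, which counts as about the same.

Where does the step lead? The path ends with a -1.0 kcal/mol reaction energy in electronic energy between the minima at the two ends of the path at ωB97M-V/def2-TZVP//B3LYP-D3(BJ)/def2-SVP in the gas phase. The step also carries a 1.3 kcal/mol reaction energy in electronic energy between the separate, relaxed molecules of the two sides at ωB97M-V/def2-TZVP//B3LYP-D3(BJ)/def2-SVP in the gas phase. The blind forecast of -20.0 kcal/mol for the reaction energy in electronic energy between the separate, relaxed molecules of the two sides at ωB97M-V/def2-TZVP//B3LYP-D3(BJ)/def2-SVP in the gas phase lies 21.3 kcal/mol under the calculated value.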